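Start with the groups around the reacting carbons in `O1C(=O)c2c(c(c(cc2OC)OC)C)[C:3]1=[CH2:7].[C:9](C)(C)C>>C[C:9]([CH2:7][C:3]1c2c(c(cc(OC)c2C)OC)C(O1)=O)(C)C`. C3 is double-bonded to C7 and also bonded to a ring oxygen and an aromatic carbon. The aromatic carbon next to that one bears a methyl group. C7 is a methylene end, and C9 is the radical carbon of the tert-butyl radical, with three methyl groups on it. In kind, the step is an addition of a carbon radical at the methylene carbon of a vinyl arene. One bond forms, C7-C9, and C7-C3 turns into a single bond.

The forecaster expected the tert-butyl radical to attack the unhindered C7 and leave the spin on C3. The forecaster reasoned that the new radical at C3 would be well stabilised by the aromatic ring and the ring oxygen. It judged that the step should be clearly exothermic, which should point to an early transition state. The three methyl groups of the radical were expected to be the main counterweight. The forecaster reasoned that the weak attraction between the partners should be given up in part, and that this would add to the barrier. It expected the forming bond to be long at the transition state.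

Now for the transition state itself. The computed structure shows C7-C9 at 2.38 Å in the transition structure. The guess of 2.32 Å for C7-C9 lay 0.06 Å too short. For the double bond, the calculation gives a C7-C3 separation of 1.33 Å at the reactant end and C7-C3 measuring 1.35 Å at the saddle point. Next comes C7-C3 measuring 1.48 Å at the product end, beside C7-C9 measuring 1.55 Å at the product end of the path.

What a chemist wants now is the height of the step. Gas-phase electronic energy is meant, counted from the complex of both partners. The neural network potential OrbMol v2 yielded both energies and geometries. The climb comes out as a 6.0 kcal/mol barrier. The blind forecast of 6.5 kcal/mol for the barrier was 0.5 kcal/mol too high. The energy balance of the step is a reaction energy of -29.8 kcal/mol between the minima at either end. Just one starting arrangement and conformer of the partners was followed. The potential was fitted to ωB97M-V in def2-TZVPD.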